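Let us start with what you can read straight off the two drawings. The first partner is `[CH2:8]=[NH+:3][CH2-:6]`. It has three heavy atoms in a row: the methylene carbon C8, the nitrogen N3 that carries one hydrogen and a formal positive charge, and the methylene carbon C6 that carries a formal negative charge. C8 is drawn with a double bond to N3, and C6 with a single bond to it. The second partner is `[OH+]=[C:9]=[CH-:7]`. Here C9 sits in the middle, drawn with a double bond to a protonated oxygen on one side and a double bond to C7 on the other. C7 holds one hydrogen and a formal negative charge.

Now look at the product, `O[C:9]1=[CH:7][CH2:8][NH:3][CH2:6]1`. What do you see? A ring of five atoms as drawn, running through C9, C7, C8, N3 and C6, with a hydroxyl group on C9. All formal charges are gone. C8-C7 forms and C6-C9 forms, so two new carbon-carbon bonds close the ring. C8-N3 drops to a single bond, and so does the bond from C9 to the oxygen. The whole change is `[CH2:8]=[NH+:3][CH2-:6].[OH+]=[C:9]=[CH-:7]>>O[C:9]1=[CH:7][CH2:8][NH:3][CH2:6]1`.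

That leaves you with questions the drawings cannot settle. Where on the path does the transition state lie? How high is it? Does one of the two new bonds run ahead of the other there? Is there a stop on the way?

Two conventions, so that every number has a meaning. For the bonds, bond orders are Wiberg bond orders in the IAO basis. For the energies, what follows is electronic energy at B3LYP-D3(BJ)/def2-SVP in the gas phase wherever nothing else is named, with each barrier counted from the complex of the two partners.

Follow the path from the reactant end, and keep your eyes on the two gaps between the partners, C8 to C7 and C6 to C9. At the start of the stretch, 2% into the stretch of the path in which the bonds change, the electronic energy at B3LYP-D3(BJ)/def2-SVP in the gas phase stands at 12.4 kcal/mol above the complex of the two partners; C8-C7 is 2.77 Å long (bond order 0.06), C6-C9 is 2.70 Å long (0.08).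

Where is the top? In the calculation, the transition state comes at 23% of the stretch of the path in which the bonds change. Take the point right beside it and look at the same two gaps again: 25% into the stretch of the path in which the bonds change, the electronic energy at B3LYP-D3(BJ)/def2-SVP in the gas phase stands at 14.9 kcal/mol above the complex of the two partners; C8-C7 is 2.54 Å long (bond order 0.21), C6-C9 is 2.42 Å long (0.23). What kind of saddle point is that? The reacting atoms form a ring of five atoms there, and judged by how far the bond changes have come, the transition state is early. And the two new bonds against each other? By the computed bond orders, C6-C9 and C8-C7 are about equally far along at the transition state.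

How high is the climb, then? The saddle point itself stands for a 14.8 kcal/mol barrier in electronic energy above the complex of the two partners at B3LYP-D3(BJ)/def2-SVP in the gas phase. A second energy on the same geometry yields a 12.5 kcal/mol barrier in electronic energy above the complex of the two partners at ωB97M-V/def2-TZVP//B3LYP-D3(BJ)/def2-SVP in the gas phase.

Beyond the top, ask when each new bond reaches its midpoint. For the one, C8-C7 is half changed at 48% of the stretch of the path in which the bonds change; for the other, C6-C9 is half changed at 45% of that stretch. Is there a resting place anywhere between the partners and the ring? As the profile goes, the path runs in one stage.

What remains is the product end. Look one more time at the two carbon-carbon contacts, which by now are ring bonds in the drawing: 99% into the stretch of the path in which the bonds change, the electronic energy at B3LYP-D3(BJ)/def2-SVP in the gas phase stands at 64.1 kcal/mol below the complex of the two partners; C8-C7 is 1.68 Å long (bond order 0.95), C6-C9 is 1.59 Å long (0.96).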